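Let us put the two drawings side by side on the board: the reactant `[H]/N=[C:8](/C)[CH2:4][C:3]#[CH:7]` and the product `[H]/N=[C:8](\C)[CH:7]=[C:3]=[CH2:4]`. On seeing them, the forecaster thought of a shift of one carbon group across a chain of three carbons. Reading the drawings ourselves: in the reactant C8, which carries the imine nitrogen and a methyl group, is bonded to the methylene carbon C4. In the product C8 is bonded to C7, the carbon that was the terminal alkyne carbon. So C8-C4 breaks and C8-C7 forms. Between the two drawings C4-C3 rises to a double bond, and the triple bond of the reactant becomes the other double bond of the allene unit. The reacting atoms C8, C4, C3 and C7 make up a ring of four atoms at the saddle point.

Now the reasoning from the structures alone. The forecaster pictured C8 bridging the two ends of the chain, partly bonded to both. It reasoned that such a bridge should be costly, since the migrating carbon would have to reach two distant termini while the bonding at C3 would be rearranged as well. The forecaster argued that the carbon-nitrogen double bond could take up some electron density and should ease the bridging carbon's position. The barrier was therefore expected to come out below that of a saturated migrating group. The forecaster assumed that the two sides would be close in energy and that the bridge would look symmetric, so it expected a central transition state. For the lengths, the forecaster thought that the breaking bond would be stretched and that the forming bond would be somewhat longer. Its stated reason was that the terminal carbon should be approached from further out.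

The RGD1 data set gives the saddle point and the energies: electronic energies at B3LYP-D3/TZVP in the gas phase, each side as the set optimised it. Ours, on the set's geometries, are the bond orders (Wiberg, IAO basis) and the IAO charges, at B3LYP-D3(BJ)/def2-SVP. The set assigned the saddle point to this reaction with a trained classifier, and it reports no path followed from it at a DFT level.

We begin with the geometry of the four-atom ring, and with the new bond. The optimised saddle point has C8-C7 at 2.22 Å at the transition state. On this distance, the forecast of 2.20 Å for C8-C7 is 0.02 Å shorter than the calculated value and counts as a hit. The bond on the other side of C8 comes next, and here we find C8-C4 at 2.37 Å. The forecast of 2.10 Å for C8-C4 is 0.27 Å shorter than the calculated value. The guess that the forming bond would be longer than the breaking bond does not hold.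

Lengths are one measure, and bond orders are another, so we ask what C8 keeps on each side. The Wiberg analysis assigns a bond order of 0.31 for C8-C7 and a bond order of 0.30 for C8-C4. Within the chain itself it shows a bond order of 1.43 for C4-C3 and a bond order of 2.32 for C7-C3. Expressed as shares of each bond's change between reactant and product: C8-C7 stands at 31% of its change in bond order, and C8-C4 stands at 71% of its change in bond order. C8-C4 is further along than C8-C7 at the transition state. The same analysis yields a synchronicity of 0.61 at the transition state. For the pair as a whole, the two forming and breaking bonds have made 51% of their change in bond order on average at the transition state. As to where the saddle point lies between the two sides, the blind forecast that the transition state would be central holds: this is a central transition state.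

That leaves the energies. For the balance between the two drawings the data set has a -7.9 kcal/mol reaction energy. At this level the set puts the two sides further apart in energy than was forecast. For the back reaction it has a reverse barrier above the product that comes to 85.7 kcal/mol. In the forward direction the calculation gives a 77.9 kcal/mol barrier above the reactant. Against that height, the blind forecast of 46.0 kcal/mol for the barrier lies 31.9 kcal/mol under the calculated value.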